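`C[N:5]=[N+:8]=[N-:1].c1coc([C:9]#[CH:3])n1>>C[n:5]1[n:8][n:1][c:9](-c2ncco2)[cH:3]1`

`C[N:5]=[N+:8]=[N-:1].N#Cc1cccc([C:9]#[CH:3])c1>>C[n:5]1[n:8][n:1][c:9](-c2cccc(C#N)c2)[cH:3]1`

Taken from left to right as drawn, the one reaction is a 1,3-dipolar cycloaddition of an azide to an alkyne and so is the other.

The single change: the group on C9, which is oxazol-2-yl in the oxazol-2-yl member and 3-cyanophenyl in the 3-cyanophenyl member. Left-hand side of each: two molecules. One is methyl azide, with the methyl on N5, N8 in the middle of the chain and N1 at its end. The other is a terminal alkyne, with hydrogen on C3 and the group on C9. Right-hand side of each: one molecule, a five-membered ring of N5, N8, N1, C9 and C3. For both members the right-hand side has two new bonds, N5-C3 and N1-C9. No pair of atoms bonded on the left comes apart. N5-N8 and N8-N1, double bonds in the drawn azide, are ring bonds on the right, and the formal charges on N8 and N1 are gone. C3-C9, a triple bond on the left, is a ring bond on the right. On both sides the group sits directly on C9, an atom whose bonds change: on the alkyne carbon at the left, on the ring carbon between N1 and C3 at the right. The oxazol-2-yl group is attached through its carbon between ring oxygen and ring nitrogen. In the 3-cyanophenyl group, the cyano group stands further off, meta to the ring carbon attached to C9.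

Reaction energies are ranked with their signs, the more negative being the lower, and not ranked at 1.0 kcal/mol or less apart; one definition serves both members: right-hand side less left-hand side, taken between the separate, relaxed molecules of the two sides; reactants and products keep the structures optimised at B3LYP-D3(BJ)/def2-SVP, where their harmonic frequencies are computed as well; the reaction energies compared come from the single level B3LYP-D3(BJ)/def2-SVP, for the gas phase; in the free energies the temperature is 298.15 K and each molecule is an ideal gas at 1 atm; two molecules end as one in both reactions: translation and rotation are given up for vibration, a loss of entropy that the free energy counts and the electronic energy does not.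

In electronic energy the oxazol-2-yl member shows a reaction energy of -78.3 kcal/mol, the 3-cyanophenyl member one of -77.1 kcal/mol, so that the oxazol-2-yl member lies 1.2 kcal/mol lower.

The reaction energies in free energy are -60.7 kcal/mol (the oxazol-2-yl member) and -59.1 kcal/mol (the 3-cyanophenyl member); the difference comes to 1.6 kcal/mol, and the lower value belongs to the oxazol-2-yl member.

The 3-cyanophenyl member's reaction energy less the oxazol-2-yl member's equals the energy of an exchange on paper, in which the 3-cyanophenyl member's reaction runs forwards and the oxazol-2-yl member's backwards.

The shifts from electronic energy to free energy are +17.6 kcal/mol (the oxazol-2-yl member) and +18.0 kcal/mol (the 3-cyanophenyl member); the difference was +1.2 kcal/mol and becomes +1.6 kcal/mol: a change of 0.4 kcal/mol.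

In this class, where 420 pairs of 327 reactions are counted, the median sizes are 18.2 kcal/mol for the shift of a reaction energy and 0.4 kcal/mol for the change of a difference; in eight pairs out of ten the change stays at 0.8 kcal/mol or less; a lower member can be named in electronic energy in 264 pairs: in free energy the same member is lower in 225, the other in none, and the call is too close in 39; that count includes this pair.

For a pair of the class that was not counted, carry the difference in electronic energy over unchanged; eight times out of ten the difference in free energy lies within 0.8 kcal/mol of that; of the 264 ranked pairs the ranking survives in 225; single reaction energies are shifted at least twice as much, 18.2 kcal/mol against 0.4 kcal/mol in the median; what is measured is the change of the kind of energy, not the error of the harmonic treatment.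

For this pair the rule is off by 0.4 kcal/mol, a miss within the 0.8 kcal/mol that covers eight pairs in ten; in electronic energy as in free energy, the lower reaction energy belongs to the oxazol-2-yl member.

How often such an estimate holds was counted on some computed cases of the class; for further cases it may hold less often.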